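`C=CC[N:2]=[O:6].[NH3:3]`

Question: how does ammonia add across the nitrogen-oxygen double bond of the allyl nitroso compound, and what does the barrier of that step come to at each of three levels?

At the saddle point the reacting atoms N2, O6, H3 and N3 form a ring of four atoms. The reaction is `C=CC[N:2]=[O:6].[NH3:3]>>C=CC[N:2]([OH:6])[NH2:3]`. In `C=CC[N:2]=[O:6]` the nitrogen N2 carries the allyl group and is doubly bonded to O6. In `[NH3:3]` the hydrogen H3 is bonded to N3. Reading across to `C=CC[N:2]([OH:6])[NH2:3]`, the bond N2-N3 forms and the bond O6-H3 forms, the bond N3-H3 breaks, and N2-O6 drops to a single bond. The allyl group is drawn alike on both sides of the arrow, so its carbon-carbon double bond takes no part in the step.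

The saddle point and the minima on both sides were optimised at B3LYP-D3(BJ)/def2-SVP; every other level is a single point on those geometries. How high is the barrier? What does the dispersion term do to it? What does going to the other level do to it?

A convention is needed before any energy is named: the level is B3LYP-D3(BJ)/def2-SVP in the gas phase and the energies are given in electronic energy, unless something else is named; a barrier is counted from the separated molecules.

The shifts are told ahead of the barriers. For the dispersion term the calculation finds that at B3LYP-D3(BJ)/def2-SVP, in electronic energy, the D3(BJ) dispersion term lowers the barrier, counted from the separated molecules, by 3.0 kcal/mol. For the change of level, set against B3LYP-D3(BJ)/def2-SVP, ωB97M-V/def2-TZVP//B3LYP-D3(BJ)/def2-SVP raises the barrier, counted from the separated molecules, by 1.9 kcal/mol, both in electronic energy in the gas phase.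

Now the barriers themselves, the geometry's own level at the head of the list: on the geometries optimised at B3LYP-D3(BJ)/def2-SVP, the saddle point's and those of the minima on both sides, the barrier in electronic energy above the separated molecules in the gas phase comes to 39.2 kcal/mol at B3LYP-D3(BJ)/def2-SVP, 42.2 kcal/mol at B3LYP/def2-SVP and 41.1 kcal/mol at ωB97M-V/def2-TZVP.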